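A: We begin at the reactant end, with `C[Si](C)(C)O[C@@H:4]1[CH:9]=[C:3](C(F)(F)F)[O:7]1`. Its ring has four atoms. C4 carries one hydrogen and the trimethylsilyloxy group, C3 carries the trifluoromethyl group, C9 carries one hydrogen, and O7 links C3 to C4. C3 and C9 share the one carbon-carbon double bond of the ring.

B: And across the arrow?

A: The whole step is `C[Si](C)(C)O[C@@H:4]1[CH:9]=[C:3](C(F)(F)F)[O:7]1>>C[Si](C)(C)O/[CH:4]=[CH:9]/[C:3](C(F)(F)F)=[O:7]`. As drawn, from left to right, this step is a four-electron ring opening of a 2H-oxete.

B: Read the drawing for me. Which bonds have to change?

A: O7-C4 breaks. C3-C9 drops to a single bond. C9-C4 rises to a double bond. O7-C3 rises to a double bond.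

B: And what stays in place?

A: The trimethylsilyloxy group stays on C4 and the trifluoromethyl group stays on C3. C9 keeps its one hydrogen, and C4 keeps its own. The right-hand side has no ring: an open chain runs from C4 through C9 to C3, with O7 as the carbonyl oxygen on C3.

B: Then we can walk the path from the reactant end. What do the numbers refer to?

A: The level is B3LYP-D3(BJ)/def2-SVP in the gas phase and the energies are given in electronic energy, unless something else is named; a barrier is counted from the minimum at the reactant end of the path. Bond orders are Wiberg bond orders in the IAO basis.

B: Take O7-C4, the bond drawn as breaking. What are its length and bond order at a point on the climb?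

A: Once 28% of the stretch of the path in which the bonds change lies behind, the electronic energy at B3LYP-D3(BJ)/def2-SVP in the gas phase has come to 6.3 kcal/mol above the minimum at the reactant end of the path; O7-C4 measures 1.79 Å (bond order 0.60).

B: Where along the stretch does O7-C4 reach the middle of its change?

A: O7-C4 has made half of its change by 48% of the stretch of the path in which the bonds change.

B: Where does the transition state lie?

A: The transition state comes at 52% of that stretch.

B: How high is that barrier?

A: The calculation gives a barrier of 8.4 kcal/mol at B3LYP-D3(BJ)/def2-SVP in the gas phase, in electronic energy, above the minimum at the reactant end of the path. Beside it stands a barrier of 11.2 kcal/mol at ωB97M-V/def2-TZVP//B3LYP-D3(BJ)/def2-SVP in the gas phase, in electronic energy, above the minimum at the reactant end of the path.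

B: Early, central or late?

A: Judged by how far the bond change has come at the transition state, 54% (under 40% early, over 60% late), the transition state is central; the per cent of the stretch says where it lies on the way, which is another measure. The path has a single stage.

B: What does O7-C4 look like beyond the transition state?

A: Once 74% of the stretch of the path in which the bonds change lies behind, the electronic energy at B3LYP-D3(BJ)/def2-SVP in the gas phase has come to 6.4 kcal/mol above the minimum at the reactant end of the path; O7-C4 measures 2.18 Å (bond order 0.23). The path goes on beyond the point at 74% of that stretch: the energy there is still 36.6 kcal/mol above the minimum at the product end of the path. The calculation finds a -30.2 kcal/mol reaction energy at B3LYP-D3(BJ)/def2-SVP in the gas phase, in electronic energy, between the minima at the two ends of the path.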